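How high is the barrier of the step below, and which of the numbers that can be quoted for one saddle point deserves that name? The step as drawn is `O=[C:1]1[CH:3]=[C:6](c2ccccc2)[C@@H:4]1c1ccoc1>>O=[C:1]=[CH:3]/[C:6](c1ccccc1)=[CH:4]\c1ccoc1`. The reactant holds a four-membered ring with a carbonyl group. C1 carries the carbonyl oxygen, C3 carries one hydrogen, C6 bears the phenyl group, and C4 is the saturated carbon that bears the furyl group. The C1-C4 bond breaks, C1-C3 rises to a double bond, C3-C6 drops to a single bond, and C6-C4 rises to a double bond.

As drawn, from left to right, this step is an electrocyclic ring opening of a cyclobutenone to a vinylketene.

From the structures one would expect the furyl group on C4 to ease the opening by conjugation at the carbon that loses its bond. The phenyl group on C6 should help slightly through delocalization along the three-carbon chain. The forecaster concluded that the two aryl groups would lower the barrier relative to the unsubstituted ring. Release of the ring should favour opening, while the cumulated bonds of the ketene should cost energy. The conjugation gained at the furyl group should be partly offset by a twist between the phenyl group and the furyl-bearing carbon. The forecaster judged that the opening would be uphill in electronic energy.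

The level is ωB97M-V/def2-TZVP//B3LYP-D3(BJ)/def2-SVP in the gas phase and the energies are given in electronic energy, unless something else is named; a barrier is counted from the reactant at its lowest located minimum. The calculation finds a 29.5 kcal/mol barrier in electronic energy above the reactant at its lowest located minimum at ωB97M-V/def2-TZVP//B3LYP-D3(BJ)/def2-SVP in the gas phase. The blind forecast of 26.0 kcal/mol for the barrier in electronic energy above the reactant at its lowest located minimum at ωB97M-V/def2-TZVP//B3LYP-D3(BJ)/def2-SVP in the gas phase was 3.5 kcal/mol too low.

Next come the other kinds of energy for the same saddle point. With zero-point energy, the step shows a 27.8 kcal/mol barrier in electronic energy with zero-point energy above the reactant at its lowest located minimum at ωB97M-V/def2-TZVP//B3LYP-D3(BJ)/def2-SVP in the gas phase. Enthalpy gives a 27.8 kcal/mol barrier in enthalpy above the reactant at its lowest located minimum at ωB97M-V/def2-TZVP//B3LYP-D3(BJ)/def2-SVP in the gas phase. The harmonic treatment of free energy yields a 28.2 kcal/mol barrier in free energy (harmonic, 1 atm) above the reactant at its lowest located minimum at ωB97M-V/def2-TZVP//B3LYP-D3(BJ)/def2-SVP in the gas phase. Treating the low modes after Grimme yields a 27.9 kcal/mol barrier in free energy (low modes after Grimme, 1 atm) above the reactant at its lowest located minimum at ωB97M-V/def2-TZVP//B3LYP-D3(BJ)/def2-SVP in the gas phase.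

A standard state fixes the reference concentration of a free energy: a fixed molarity for dissolved species, a fixed pressure for a gas. On the molar standard state, the harmonic treatment gives a 28.2 kcal/mol barrier in free energy (harmonic, 1 M) above the reactant at its lowest located minimum at ωB97M-V/def2-TZVP//B3LYP-D3(BJ)/def2-SVP in the gas phase. The Grimme treatment of the low modes gives a 27.9 kcal/mol barrier in free energy (low modes after Grimme, 1 M) above the reactant at its lowest located minimum at ωB97M-V/def2-TZVP//B3LYP-D3(BJ)/def2-SVP in the gas phase. Going from electronic energy to free energy (low modes after Grimme, 1 M) at B3LYP-D3(BJ)/def2-SVP in the gas phase lowers the barrier, counted from the reactant at its lowest located minimum, by 1.6 kcal/mol.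

The count can also start from the minimum at the reactant end of the path, and that zero gives a 29.5 kcal/mol barrier in electronic energy above the minimum at the reactant end of the path at ωB97M-V/def2-TZVP//B3LYP-D3(BJ)/def2-SVP in the gas phase.

The step closes with a reaction energy in electronic energy between the minima at the two ends of the path at ωB97M-V/def2-TZVP//B3LYP-D3(BJ)/def2-SVP in the gas phase that comes to 1.5 kcal/mol. The same two minima show a reaction energy in electronic energy between the minima at the two ends of the path at B3LYP-D3(BJ)/def2-SVP in the gas phase that comes to -0.9 kcal/mol. The relaxed molecules show a reaction energy in electronic energy between the separate, relaxed molecules of the two sides at ωB97M-V/def2-TZVP//B3LYP-D3(BJ)/def2-SVP in the gas phase that comes to 0.3 kcal/mol. Concerning the overall energy, the blind forecast of 3.0 kcal/mol for the reaction energy in electronic energy between the separate, relaxed molecules of the two sides at ωB97M-V/def2-TZVP//B3LYP-D3(BJ)/def2-SVP in the gas phase was 2.7 kcal/mol too high.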